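`COC/[C:1](C)=[S+:8]/[O-:5].C[C:9]#[C:7]Br>>COC[C@:1]1(C)[S:8][O:5][C:7](Br)=[C:9]1C`

`C/[C:1](c1c(F)c(F)c(F)c(F)c1F)=[S+:8]\[O-:5].C[C:9]#[C:7]Br>>C[C@@:1]1(c2c(F)c(F)c(F)c(F)c2F)[S:8][O:5][C:7](Br)=[C:9]1C`

Taken from left to right as drawn, the one reaction is a 1,3-dipolar cycloaddition of a sulfine (a thiocarbonyl oxide) to an alkyne and so is the other.

One swap separates the two: the methoxymethyl member has a methoxymethyl group on C1 where the pentafluorophenyl member has a pentafluorophenyl group. The rest of the drawing is common to both members, and so are the bond changes. Left-hand side: two molecules. One is the sulfine, with C1 double-bonded to S8, O5 bonded to S8, a positive formal charge on S8 and a negative one on O5. The other is the alkyne, with C9 triple-bonded to C7, a methyl group on C9 and bromine on C7. Right-hand side: one molecule, a five-membered ring running C1, S8, O5, C7, C9 and back to C1. Two bonds are new: C1-C9 forms and O5-C7 forms. C1-S8 drops to a single bond. C9-C7 is triple on the left and double on the right. The formal charges are gone on the right. The changed group sits directly on C1, an atom whose bonds change, on both sides. On the left C1 is the sulfine carbon; on the right it is the ring carbon between S8 and C9. In the methoxymethyl member a methylene carbon is bonded to C1, and the ether oxygen sits one atom beyond it. In the pentafluorophenyl member a carbon of the six-membered ring is bonded to C1, and the five fluorines sit further off on that ring.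

Lower means more negative or less positive, and a lower member is named only where the two differ by more than 1.0 kcal/mol; for both members the reaction energy is taken between the separate, relaxed molecules of the two sides, right-hand side less left-hand side; the four numbers rest on the structures optimised at B3LYP-D3(BJ)/def2-SVP; gas phase and electronic energy are common to the four reaction energies.

For the reaction energy at B3LYP-D3(BJ)/def2-SVP the calculation returns -62.6 kcal/mol for the methoxymethyl member and -58.0 kcal/mol for the pentafluorophenyl member: the methoxymethyl member is lower in reaction energy by 4.6 kcal/mol.

At B3LYP-D3(BJ)/def2-TZVP the methoxymethyl member shows a reaction energy of -44.4 kcal/mol, the pentafluorophenyl member one of -40.7 kcal/mol; the difference comes to 3.7 kcal/mol, and the lower value belongs to the methoxymethyl member.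

The difference, the pentafluorophenyl member's reaction energy less the methoxymethyl member's, is what a formal exchange would cost or give: the pentafluorophenyl member's reaction forwards together with the methoxymethyl member's backwards.

The shifts from B3LYP-D3(BJ)/def2-SVP to B3LYP-D3(BJ)/def2-TZVP are +18.2 kcal/mol (the methoxymethyl member) and +17.3 kcal/mol (the pentafluorophenyl member); that takes the difference from +4.6 kcal/mol to +3.7 kcal/mol: a change of 0.9 kcal/mol.

In this class, where 566 pairs of 461 reactions are counted, 0.6 kcal/mol is the median size of a difference's change, 18.9 kcal/mol that of a reaction energy's shift; in eight pairs out of ten the change is 1.3 kcal/mol or less; for the 435 pairs that can be ranked at B3LYP-D3(BJ)/def2-SVP, the ranking at B3LYP-D3(BJ)/def2-TZVP is the same in 389, reversed in none and too close to call in 46; this pair is part of that count.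

If a further pair from the class is to be judged, take the difference as it stands at B3LYP-D3(BJ)/def2-SVP and use that value at B3LYP-D3(BJ)/def2-TZVP: eight pairs out of ten stay within 1.3 kcal/mol; of the 435 ranked pairs the ranking survives in 389; single reaction energies are shifted at least twice as much, 18.9 kcal/mol against 0.6 kcal/mol in the median; what is measured is the change of level, not the error of either level.

In this pair the difference changes by 0.9 kcal/mol, within the rule's 1.3 kcal/mol; and the methoxymethyl member keeps the lower reaction energy from B3LYP-D3(BJ)/def2-SVP to B3LYP-D3(BJ)/def2-TZVP.

How often such an estimate holds was counted on some computed cases of the class; for further cases it may hold less often.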